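`C[C:2]1(C)[CH:4]=[CH:7][C:8](c2cccnc2)=[CH:9][S:3]1>>C[C:2](C)=[CH:4]/[CH:7]=[C:8](/c1cccnc1)[CH:9]=[S:3]`

`CC[C:8]1=[CH:9][S:3][C:2](C)(C)[CH:4]=[CH:7]1>>CC/[C:8]([CH:9]=[S:3])=[CH:7]/[CH:4]=[C:2](C)C`

The two reactions shown share their class: either one, taken from left to right as drawn, is a six-electron ring opening of a 2H-thiopyran, in which the bond from sulfur to the saturated ring carbon breaks, to an open-chain thiocarbonyl compound with a cis middle double bond.

One group is swapped between these two structures: the 3-pyridyl member carries a 3-pyridyl ring on C8, and the ethyl member carries an ethyl group there. On the left of each arrow stands a closed ring. It has six members, one sulfur and five carbons. In that ring S3 is bonded to C2 and to C9, C2 bears two methyl groups, and the drawing has double bonds at C4-C7 and C8-C9. On the right of each arrow stands an open chain, with a dimethyl-substituted carbon at one end and a thiocarbonyl group at the other. The bond changes are the same in both members. S3-C2 breaks. S3-C9 rises to a double bond, C2-C4 rises to a double bond, and C7-C8 rises to a double bond. C4-C7 drops to a single bond, and C8-C9 drops to a single bond. The swapped group stands on C8 on both sides, and C8 is itself an atom whose bonds change. Counted from C8 on either side, S3 stands two bonds away through C9, and C2 stands three bonds away through C7 and C4.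

Lower means further towards the negative; at 1.0 kcal/mol or less apart, two reaction energies are too close to call; neither the level nor the medium changes: each number is a reaction energy at B3LYP-D3(BJ)/def2-SVP in the gas phase; the four numbers rest on the structures optimised at B3LYP-D3(BJ)/def2-SVP, on which the harmonic frequencies are computed at the same level; either member's reaction energy is a difference between the reactant and the product, each at its lowest located minimum: right-hand side less left-hand side; each free energy is that of ideal gases at 1 atm and 298.15 K.

The 3-pyridyl member's reaction energy in electronic energy amounts to 12.7 kcal/mol, the ethyl member's to 10.5 kcal/mol; the two differ by 2.2 kcal/mol, with the ethyl member the lower.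

For the reaction energy in free energy the calculation returns 9.7 kcal/mol for the 3-pyridyl member and 7.7 kcal/mol for the ethyl member; the ethyl member's reaction energy is the lower of the two, by 2.0 kcal/mol.

The difference, the ethyl member's reaction energy less the 3-pyridyl member's, is what a formal exchange would cost or give: the ethyl member's reaction forwards together with the 3-pyridyl member's backwards.

As the kind of energy changes, the 3-pyridyl member's reaction energy shifts by -3.0 kcal/mol, the ethyl member's by -2.8 kcal/mol: the difference goes from -2.2 kcal/mol to -2.0 kcal/mol, a change of 0.2 kcal/mol.

In this class, where 222 pairs of 205 reactions are counted, the median sizes are 2.8 kcal/mol for the shift of a reaction energy and 0.3 kcal/mol for the change of a difference; in eight pairs out of ten the change stays at 0.6 kcal/mol or less; 181 pairs can be ranked in electronic energy, and in free energy the ranking is unchanged in 171, reversed in none and lost, as too close, in 10; this pair was itself counted.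

In the case of one more pair from this class, estimate the difference in free energy by the one in electronic energy; eight times out of ten the two lie within 0.6 kcal/mol; of the 181 ranked pairs the ranking survives in 171; the 0.3 kcal/mol of a difference compares with 2.8 kcal/mol for a reaction energy on its own: at least double; the accuracy of the harmonic treatment is not what these counts test.

In this pair the difference changes by 0.2 kcal/mol, within the rule's 0.6 kcal/mol; and the ethyl member keeps the lower reaction energy from electronic energy to free energy.

How often such an estimate holds was counted on some computed cases of the class; for further cases it may hold less often.

B3LYP-D3(BJ)/def2-SVP puts the electronic reaction energies too low: on the same geometries ωB97M-V/def2-TZVP gives +19.0 kcal/mol for the 3-pyridyl member and +17.5 kcal/mol for the ethyl member.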